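Bonds to make and break in `CS(=O)(=O)[CH-:5][S@@+:8](C)[CH2:2][CH:3]=[CH2:6]>>CS(=O)(=O)[C@@H:5]([CH2:6][CH:3]=[CH2:2])[S:8]C`: C6-C5 forms and C2-S8 breaks. The step drawn here, read from left to right, is a [2,3]-sigmatropic rearrangement of an allylic sulfonium or ammonium ylide.

The reactant is one neutral molecule with two formal charges on neighbouring atoms: C5 carries the minus and S8 the plus. Reading along the labels, the chain runs from C5 through S8 to C2, on to C3, and ends at C6, with the double bond between C3 and C6. C5 bears one hydrogen and two sulfur atoms: S8 and the sulfur of a methylsulfonyl group. S8 has three carbon neighbours: C5, a methyl group and the methylene carbon C2. It is drawn as a stereocentre. C3 bears one hydrogen, and C6 is the terminal methylene of the alkene. Note for later: both methyl groups and the two sulfonyl oxygens stand outside the bonds that change.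

On the allyl part, C3-C2 rises to a double bond and C6-C3 drops to a single bond. The product, `[CH2:2]=[CH:3][CH2:6][C@@H:5]([S:8]C)S(C)(=O)=O`, carries no formal charges. Its new carbon-carbon bond joins C5 to C6, and C5 now bears hydrogen, the methylsulfonyl group, S8 and C6, drawn as a stereocentre. S8 is now a neutral thioether sulfur bearing C5 and its methyl group, and the terminal alkene lies between C3 and C2.

Both barriers are electronic energies in the gas phase, counted from the reactant at its lowest located minimum, on geometries from B3LYP-D3(BJ)/def2-SVP. This step's barrier is 9.1 kcal/mol at B3LYP/def2-SVP and 8.7 kcal/mol at B3LYP-D3(BJ)/def2-SVP: it moves by -0.4 kcal/mol. The class's own record, 31 steps computed alike: a median move of -0.6 kcal/mol, eight of ten from -1.5 kcal/mol to +0.1 kcal/mol: this step lies inside that span. What to allow for on a next step of this class computed alike: 0.9 kcal/mol around the barrier at B3LYP/def2-SVP with the class's median added, as in eight of ten or more of these steps. For this step the sum is 8.5 kcal/mol and the barrier at B3LYP-D3(BJ)/def2-SVP 8.7 kcal/mol: 0.2 kcal/mol apart, within the allowance; with nothing added the two barriers lie 0.4 kcal/mol apart; this step is one of the 31 steps counted.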